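The bonds to be made and broken can be read, by atom label, from the reaction as drawn: `CC(C)(C)[C@H:8]([CH:5]=[CH2:1])[N+:6](C)(C)[O-:7]>>CC(C)(C)/[CH:8]=[CH:5]/[CH2:1][O:7][N:6](C)C`. The step drawn here, read from left to right, is a [2,3]-Meisenheimer rearrangement of an allylic amine oxide. C1-O7 is the new bond on the product side, joining the oxygen to the terminal carbon of the vinyl group, and C8-N6 is the bond that is gone. On the left stands an amine oxide with formal charges on two neighbouring atoms: N6 is positive and carries two methyl groups, O7 and C8, and O7 is negative, with N6 as its single partner. C8 is a stereocentre as drawn, and its substituents are a hydrogen, a tert-butyl group, N6 and the vinyl carbon C5. C5 is doubly bonded to C1, a methylene end. On the right stands a neutral molecule with no formal charges, in which O7 links the dimethylamino nitrogen N6 to the methylene carbon C1. C1-C5 drops to a single bond. C5-C8 rises to a double bond, drawn trans. C8 is an alkene carbon on this side, bearing the tert-butyl group and one hydrogen, and it is no stereocentre here. A reaction energy is the difference between the reactant and the product, each at its lowest located minimum; the two levels differ in how the energy is computed, not in the structures: the geometries are those of B3LYP-D3(BJ)/def2-SVP; electronic energies in the gas phase are used throughout. For this step the calculation gives a reaction energy of -22.1 kcal/mol at B3LYP-D3(BJ)/def2-SVP and of -19.6 kcal/mol at ωB97M-V/def2-TZVP: the reaction energy shifts by +2.5 kcal/mol. For this class (91 counted steps), the shift has its median at +3.3 kcal/mol; +1.3 kcal/mol to +4.1 kcal/mol holds eight of ten; this step is among those counted and lies inside that span. For a further step in this class, the estimate of the reaction energy at ωB97M-V/def2-TZVP is the value at B3LYP-D3(BJ)/def2-SVP plus 3.3 kcal/mol; 2.0 kcal/mol is the margin, as far as that span reaches from the median; the margin tells how well the one level can stand in for the other in this class, not how accurate either is; a margin of more than half the median (2.0 kcal/mol on 3.3 kcal/mol) leaves the sign of the shift settled in eight cases of ten and its size open between +1.3 kcal/mol and +4.1 kcal/mol: what carries over is which way, not how far. Applied to this step, the rule turns -22.1 kcal/mol into -18.8 kcal/mol (plus 3.3 kcal/mol); at ωB97M-V/def2-TZVP the calculation gives -19.6 kcal/mol; the difference, 0.8 kcal/mol, is inside the margin; if the 3.3 kcal/mol is left out, the gap comes to 2.5 kcal/mol.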